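Question: for the reaction `Cl/[C:1](=[CH:6]/[CH:8]=[CH:10]\[CH:2]=[CH2:3])[CH2:7]c1ccccc1>>Cl[C:1](/[CH:6]=[CH:8]\[CH:10]=[CH:2]/[CH3:3])=[CH:7]\c1ccccc1`, which bonds change between which atoms, and how high is the barrier of the step?

In the reactant `[CH2:3]=[CH:2]/[CH:10]=[CH:8]\[CH:6]=[C:1](\Cl)[CH2:7]c1ccccc1`, a chlorine sits on C1 and a phenyl group on the neighbouring carbon C7. The step drawn here, read from left to right, is a [1,7]-sigmatropic hydrogen shift.

C7 is a saturated carbon: it bears the phenyl ring, two hydrogens, one of them H7, and C1. C1 carries the chlorine and is doubly bonded to C6. From C6 the chain runs on through C8, C10 and C2 to C3, with double bonds at C1-C6, C8-C10 and C2-C3. C6, C8, C10 and C2 each bear one hydrogen and no other group. C3 is a methylene end with two hydrogens and no substituent. The reacting atoms are thus an open chain of seven carbons, in the order C7, C1, C6, C8, C10, C2, C3, with three alternating double bonds and one saturated end.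

H7 is the atom that changes its partner: C7 at one end of the chain gives it up, and C3 at the other end takes it. H7-C7 breaks and H7-C3 forms. All six carbon-carbon bonds of the chain change their order. C7-C1, C6-C8 and C10-C2, single in the reactant, each rise to a double bond. C1-C6, C8-C10 and C2-C3, double in the reactant, each drop to a single bond. No ring forms, and no bond to the chlorine or to the phenyl ring changes.

The product `[CH3:3]\[CH:2]=[CH:10]/[CH:8]=[CH:6]\[C:1](Cl)=[CH:7]\c1ccccc1` has a new methyl group at C3 and a new double bond C7-C1, which joins the chlorine-bearing C1 to C7, now bearing the phenyl ring and one hydrogen.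

Counted from the reactant at its lowest located minimum; in this class one molecule passes through the saddle point; all at B3LYP-D3(BJ)/def2-SVP, geometries and harmonic frequencies too, as an ideal gas at 298.15 K and 1 atm. A Gibbs free energy of activation adds to the electronic barrier the changes in zero-point energy, thermal enthalpy and, times minus the temperature, entropy. This reaction's barrier: 21.4 kcal/mol in electronic energy, 21.1 kcal/mol in free energy; the correction is -0.3 kcal/mol. Over 333 counted reactions of the class: a median of -0.6 kcal/mol, -1.4 kcal/mol to 0.0 kcal/mol for four in five; here it lies inside that range. Taking 0.6 kcal/mol off the electronic barrier of each of these reactions gave the one in free energy to within 0.8 kcal/mol in at least four cases in five: the margin to keep. What the median correction gives here, 20.8 kcal/mol, misses the computed 21.1 kcal/mol by 0.3 kcal/mol: inside the margin.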